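`O=C1CC[N+:4](=[CH2:7])[N-:5]1.NC(=O)[CH:9]=[CH2:3]>>NC(=O)[C@@H:9]1[N:5]2C(=O)CC[N:4]2[CH2:7][CH2:3]1`

`O=C1CC[N+:4](=[CH2:7])[N-:5]1.C[CH:9]=[CH2:3]>>C[C@@H:9]1[N:5]2C(=O)CC[N:4]2[CH2:7][CH2:3]1`

Taken from left to right as drawn, each of the two reactions is a 1,3-dipolar cycloaddition of an azomethine imine to an alkene.

The one change between the two members is the group on C9: the carbamoyl member has a carbamoyl group there, the methyl member a methyl group. On the left-hand side of each reaction stand two molecules. One is the azomethine imine, the same in both members: a five-membered ring holding N4 and N5 side by side, with a carbonyl carbon bonded to N5. N4 carries the formal plus charge and, by a double bond, a methylene end, C7; N5 carries the formal minus charge. The other molecule is the alkene, with C3 as its methylene end and C9 as the carbon bearing the group: acrylamide in the carbamoyl member, propene in the methyl member. On the right-hand side of each reaction stands one neutral molecule, with two five-membered rings that share the bond between the two nitrogens. Two new bonds appear there: C7-C3 forms and N5-C9 forms. C7-N4 and C3-C9 each drops to a single bond, and the formal charges are gone. The changed group sits on C9, itself an atom whose bonds change: an alkene carbon on the left, a ring carbon bonded to N5 on the right.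

The reaction energies compared come from the single level B3LYP-D3(BJ)/def2-SVP, for the gas phase; one definition serves both members: right-hand side less left-hand side, taken between the separate, relaxed molecules of the two sides; reaction energies are ranked with their signs, the more negative being the lower, and not ranked at 1.0 kcal/mol or less apart; reactants and products keep the structures optimised at B3LYP-D3(BJ)/def2-SVP, where their harmonic frequencies are computed as well; the conditions behind a free energy are an ideal gas at 1 atm for each molecule, and 298.15 K; a product that is one molecule has less free motion than the two reactants had, and only the free energy counts that loss of entropy.

The reaction energies in electronic energy are -49.1 kcal/mol (the carbamoyl member) and -44.6 kcal/mol (the methyl member); the carbamoyl member's reaction energy is the lower of the two, by 4.5 kcal/mol.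

In free energy, -29.0 kcal/mol is computed as the reaction energy of the carbamoyl member, -25.7 kcal/mol as that of the methyl member, so that the carbamoyl member lies 3.3 kcal/mol lower.

The difference, the methyl member's reaction energy less the carbamoyl member's, is itself a reaction energy: that of a formal exchange, the methyl member's reaction run forwards and the carbamoyl member's run backwards.

The shifts from electronic energy to free energy are +20.1 kcal/mol (the carbamoyl member) and +18.9 kcal/mol (the methyl member); that takes the difference from +4.5 kcal/mol to +3.3 kcal/mol: a change of 1.2 kcal/mol.

For this class the count runs over 288 pairs, which draw on 303 reactions: one reaction energy shifts by 18.9 kcal/mol and a pair's difference by 0.5 kcal/mol (median sizes); in eight pairs out of ten the difference changes by 0.9 kcal/mol at most; of 200 pairs with a lower member in electronic energy, that member is still the lower in free energy in 175, the other one in none, and the call is too close in 25; the pairs counted for the class include this pair.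

In the case of one more pair from this class, no correction is applied: the difference in electronic energy is taken over in free energy, and eight times out of ten that misses by 0.9 kcal/mol or less; in 175 of the 200 ranked pairs the lower member stays the same; for a single reaction energy the median shift is 18.9 kcal/mol: at least twice a difference's 0.5 kcal/mol; agreement between the two settings is counted; the accuracy of the harmonic treatment is a separate matter.

Held against that rule, this pair's difference changes by 1.2 kcal/mol, outside the rule's 0.9 kcal/mol; and the carbamoyl member keeps the lower reaction energy from electronic energy to free energy.

How often such an estimate holds was counted on some computed cases of the class; for further cases it may hold less often.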